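`Br[C:2]([CH:6]=[CH2:1])=[CH2:9].c1coc(C[CH:8]=[O:3])c1`

The ring to watch has six atoms: C1, C6, C2 and C9 from the bromodiene, C8 and O3 from the aldehyde. The step as drawn is `Br[C:2]([CH:6]=[CH2:1])=[CH2:9].c1coc(C[CH:8]=[O:3])c1>>Br[C:2]1=[CH:6][CH2:1][C@@H:8](Cc2ccco2)[O:3][CH2:9]1`. As drawn, from left to right, this step is a hetero-Diels-Alder reaction of a diene with a heterodienophile. Reading the two sides, C1-C8 forms and C9-O3 forms. C6-C2 gains double-bond character, C1-C6 drops to a single bond, C2-C9 drops to a single bond and C8-O3 drops to a single bond. Bromine stays on C2, and the furan ring stays attached through its methylene group to C8. The transition state on this path is exo.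

A chemist planning this reaction wants one number for its barrier. Which number is that, when one saddle point can be quoted in several ways? What kind of energy goes into it, and from which zero is it counted?

Unless something else is named, an energy here is an electronic energy at ωB97M-V/def2-TZVP on geometries from B3LYP-D3(BJ)/def2-SVP in the gas phase and a barrier is counted from the separated molecules. On that footing the calculation gives a 25.5 kcal/mol barrier at ωB97M-V/def2-TZVP//B3LYP-D3(BJ)/def2-SVP in the gas phase, in electronic energy, above the separated molecules. That bare electronic figure is the place to start.

Zero-point energy is the energy of vibration that a molecule keeps even in its lowest state. With that term included, the step carries a 27.7 kcal/mol barrier at ωB97M-V/def2-TZVP//B3LYP-D3(BJ)/def2-SVP in the gas phase, in electronic energy with zero-point energy, above the separated molecules. Enthalpy brings the next figure, a 26.8 kcal/mol barrier at ωB97M-V/def2-TZVP//B3LYP-D3(BJ)/def2-SVP in the gas phase, in enthalpy, above the separated molecules. Free energy is the next kind, and here the step carries a 40.9 kcal/mol barrier at ωB97M-V/def2-TZVP//B3LYP-D3(BJ)/def2-SVP in the gas phase, in free energy (harmonic, 1 atm), above the separated molecules. The treatment of low modes is the next setting to change, and it comes to a 42.0 kcal/mol barrier at ωB97M-V/def2-TZVP//B3LYP-D3(BJ)/def2-SVP in the gas phase, in free energy (low modes after Grimme, 1 atm), above the separated molecules. Then comes the standard state, with a 40.1 kcal/mol barrier at ωB97M-V/def2-TZVP//B3LYP-D3(BJ)/def2-SVP in the gas phase, in free energy (low modes after Grimme, 1 M), above the separated molecules. The harmonic treatment on that standard state comes to a 39.0 kcal/mol barrier at ωB97M-V/def2-TZVP//B3LYP-D3(BJ)/def2-SVP in the gas phase, in free energy (harmonic, 1 M), above the separated molecules.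

From where is the climb counted? Starting from the minimum at the reactant end of the path, the step shows a 28.9 kcal/mol barrier at ωB97M-V/def2-TZVP//B3LYP-D3(BJ)/def2-SVP in the gas phase, in electronic energy, above the complex of the two partners. In free energy, the same start carries a 32.6 kcal/mol barrier at ωB97M-V/def2-TZVP//B3LYP-D3(BJ)/def2-SVP in the gas phase, in free energy (low modes after Grimme, 1 M), above the complex of the two partners. The distance between the two zeros can also be read on the geometries' own footing. Counted from the complex of the two partners the barrier in electronic energy at B3LYP-D3(BJ)/def2-SVP in the gas phase is 4.4 kcal/mol higher than counted from the separated molecules. The depth of the complex is no sharp number here: in a double-zeta basis close partners borrow each other's basis functions, and that lowers both the complex and the transition state by a few kcal/mol against the separated molecules.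

Where does the step lead? The ring closes with a -26.5 kcal/mol reaction energy at ωB97M-V/def2-TZVP//B3LYP-D3(BJ)/def2-SVP in the gas phase, in electronic energy, between the minima at the two ends of the path. The geometry level records a -24.8 kcal/mol reaction energy at B3LYP-D3(BJ)/def2-SVP in the gas phase, in electronic energy, between the minima at the two ends of the path.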